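The forecaster thought that the two carbon ends of the carbon-nitrogen-carbon chain were equivalent and strongly nucleophilic. The step, as drawn, is `[CH2:4]=[NH+:5][CH2-:3].c1ccc([C:2]#[CH:7])nc1>>c1ccc([C:2]2=[CH:7][CH2:4][NH:5][CH2:3]2)nc1`.

As drawn, from left to right, this step is a 1,3-dipolar cycloaddition of an azomethine ylide to an alkyne.

Partner A is `[CH2:4]=[NH+:5][CH2-:3]`, which bears C3, C4 and N5, and partner B is `[CH:7]#[C:2]c1ccccn1`, which bears C2 and C7. C3 and C4 are methylene ends, and N5 carries a hydrogen. C2 carries the pyridine ring, and C7 is the terminal carbon. C4-C7 and C3-C2 form, and a ring of five atoms closes. C7-C2 goes from a triple bond to a double bond within that ring, and C4-N5 goes from a double bond to a single bond.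

How high should the barrier be? The forecaster reasoned that the occupied frontier orbital of partner A would lie high in energy. It thought that the pyridine ring would polarize the triple bond of partner B by withdrawing electrons. It reasoned that C7 would be the more exposed and more electrophilic carbon. The forecaster concluded that the two partners would be well matched and that the barrier should be low. It expected the complex of the two partners to hold some stabilization that the climb would partly surrender.

Which forming bond should be shorter at the transition state? The forecaster reasoned that attack at C7 would put developing charge on C2, where the pyridine ring could delocalize it. It expected C4-C7 to be the shorter of the two forming bonds. C3-C2 should lag, and the forecaster reasoned that the carbon-carbon distance would have to open around the ring on C2.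

Where on the path should the transition state lie? The forecaster reasoned that a step this exothermic with so low a barrier should come early. It expected both forming bonds to be still long. It pictured the alkyne only modestly bent and partner A largely unchanged in shape.

Now the calculation, which locates a saddle point with a single imaginary frequency of 239i cm-1. Unless the sentence names something else, read every energy as electronic energy at ωB97M-V/def2-TZVP on geometries from B3LYP-D3(BJ)/def2-SVP in the gas phase and every barrier as measured from the complex of the two partners. The climb to this point comes out as a barrier of 7.7 kcal/mol at ωB97M-V/def2-TZVP//B3LYP-D3(BJ)/def2-SVP in the gas phase, in electronic energy, above the complex of the two partners. The blind forecast of 9.0 kcal/mol for the barrier in electronic energy above the complex of the two partners at ωB97M-V/def2-TZVP//B3LYP-D3(BJ)/def2-SVP in the gas phase came out 1.3 kcal/mol too high, which counts as a hit. Beyond the saddle point comes a reaction energy of -82.0 kcal/mol at ωB97M-V/def2-TZVP//B3LYP-D3(BJ)/def2-SVP in the gas phase, in electronic energy, between the minima at the two ends of the path.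

What does it cost to bring the partners into shape? The electronic distortion energy of partner A at B3LYP-D3(BJ)/def2-SVP in the gas phase, 3.5 kcal/mol, and that of partner B, 3.9 kcal/mol, are about the same. Against that cost stands an electronic interaction energy of -11.1 kcal/mol between the two distorted partners at the transition state at B3LYP-D3(BJ)/def2-SVP in the gas phase.

Which pair of frontier orbitals lies closer? The gap from the HOMO of partner A to the LUMO of partner B at B3LYP-D3(BJ)/def2-SVP, 2.9 eV, is smaller than the gap from the HOMO of partner B to the LUMO of partner A at B3LYP-D3(BJ)/def2-SVP, 7.0 eV.

How far apart are the atoms that will bond? The optimised structure has C4-C7 at 2.45 Å at the transition state. The forecast of 2.20 Å for C4-C7 came out 0.25 Å too short. The other forming bond appears as C3-C2 at 2.65 Å. The forecast of 2.42 Å for C3-C2 came out 0.23 Å too short. The finished ring has C4-C7 at 1.51 Å at the product end of the path and C3-C2 at 1.52 Å.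

Does charge pass between the partners on the way up? Charges are IAO charges and bond orders are Wiberg bond orders in the IAO basis, at B3LYP-D3(BJ)/def2-SVP. Partner A has given up 0.18 e of charge at the transition state, and partner B has taken up 0.18 e of charge at the transition state.

How far have the bonds come by the saddle point? The new contacts carry a bond order of 0.22 for C4-C7 at the transition state and a bond order of 0.13 for C3-C2. Between the alkyne carbons stands a bond order of 2.62 for C7-C2. The two forming bonds have made 17% of their change in bond order on average. The blind forecast that the transition state would be early holds: the saddle point is early.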